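I read the drawing and nothing else for now. The reaction is `C#[C:6][CH:1](C)[CH:3](C)[C:9](C)=O>>C/[CH:1]=[CH:3]\C.C#[C:6][C:9](C)=O`. C1 carries a methyl group, one hydrogen and an ethynyl group, joined through C6. C3 is its neighbour. C3 carries a methyl group, one hydrogen and an acetyl group, joined through the carbonyl carbon C9. So an alkyne arm and a ketone arm stand on adjacent carbons.

Now the two products. One is the alkene `C/[CH:1]=[CH:3]\C`, which holds C1 and C3. The other is the ketone `C#[C:6][C:9](C)=O`, in which the carbonyl carbon C9 is bonded straight to the alkyne carbon C6.

I list what must change. C9-C6 forms. C3-C9 breaks. C1-C6 breaks. C3-C1 rises to a double bond. That makes one bond formed and two broken, all in a single step. The triple bond stays as drawn, and so does the carbonyl group. The reacting atoms C1, C3, C9 and C6 form a ring of four atoms at the transition state.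

I fix the open points as questions. Where on the path does the transition state lie? How high is it? Do the bonds change together or one after the other?

For answers I need numbers, so I set the terms. What follows is electronic energy at B3LYP-D3(BJ)/def2-SVP in the gas phase wherever nothing else is named, with each barrier counted from the minimum at the reactant end of the path. Also, by bond order is meant the Wiberg bond order in the IAO basis, by charge the IAO charge.

I begin at a point on the climb and look at the three bonds with labels: C9-C6, C3-C9 and C1-C6. 4% into the stretch of the path in which the bonds change, the electronic energy at B3LYP-D3(BJ)/def2-SVP in the gas phase stands at 28.7 kcal/mol above the minimum at the reactant end of the path; C9-C6 is 2.14 Å long (bond order 0.10), C3-C9 is 1.54 Å long (0.93), C1-C6 is 1.56 Å long (0.98).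

Next I go to the top. Where does it sit? The transition state lies at 49% of the stretch of the path in which the bonds change. Judged by how far the bond changes have come, the transition state is central. What do the same three bonds look like there? 49% into the stretch of the path in which the bonds change, the electronic energy at B3LYP-D3(BJ)/def2-SVP in the gas phase stands at 80.3 kcal/mol above the minimum at the reactant end of the path; C9-C6 is 1.66 Å long (bond order 0.72), C3-C9 is 1.71 Å long (0.69), C1-C6 is 2.03 Å long (0.35).

I compare the breaking bond C3-C9 with each of the other two at this point. C9-C6 is further along than C3-C9 at the transition state. C1-C6 is further along than C3-C9 at the transition state.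

Now the height of this top. The calculation has a barrier in electronic energy above the minimum at the reactant end of the path at B3LYP-D3(BJ)/def2-SVP in the gas phase that comes to 80.3 kcal/mol. Beside it stands a barrier in electronic energy above the minimum at the reactant end of the path at ωB97M-V/def2-TZVP//B3LYP-D3(BJ)/def2-SVP in the gas phase that comes to 84.2 kcal/mol.

I go over the top and keep my eye on the new contact between C9 and C6, then on the two bonds that must break. 76% into the stretch of the path in which the bonds change, the electronic energy at B3LYP-D3(BJ)/def2-SVP in the gas phase stands at 61.1 kcal/mol above the minimum at the reactant end of the path; C9-C6 is 1.50 Å long (bond order 0.95), C3-C9 is 2.03 Å long (0.26), C1-C6 is 2.28 Å long (0.07). The point at 76% of that stretch is not the path's end: its energy stands 38.4 kcal/mol above the minimum at the product end of the path. The calculation gives a 22.7 kcal/mol reaction energy in electronic energy between the minima at the two ends of the path at B3LYP-D3(BJ)/def2-SVP in the gas phase.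

Do the bonds change together or one after the other? Along the path the bonds change in one stage. That is one answer, and I still want the sequence inside it. I take C3-C9 and set it beside each partner in turn. Along the path C3-C9 lags behind C9-C6, and along the path C3-C9 lags behind C1-C6. I finish with the place on the path where each bond stands at the midpoint of its own change: C9-C6 reaches half of its change at 37% of the stretch of the path in which the bonds change, C1-C6 reaches half of its change at 41% of that stretch, and C3-C9 reaches half of its change at 62% of that stretch.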